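The question is how high the barrier of this step stands and what number it takes in each kind of energy. In `C/[N+:7]([O-:5])=[CH:8]/c1cccs1.C[C:6](CC#N)=[CH2:3]>>C[N:7]1[O:5][C@@:6](C)(CC#N)[CH2:3][C@@H:8]1c1cccs1`, C8 carries the thienyl group and one hydrogen and is double-bonded to N7, which bears a methyl group and O5. On the other partner, C6 carries a methyl group and a cyanomethyl group, while C3 is a bare methylene end. O5 bears the formal negative charge and N7 the formal positive one. The step drawn here, read from left to right, is a 1,3-dipolar cycloaddition of a nitrone to an alkene. Two bonds form, C8-C3 and O5-C6, and they close a five-membered ring of N7, O5, C6, C3 and C8. In the product C6 carries O5, C3, the methyl group and the cyanomethyl group.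

The forecaster reasoned that two pi bonds would be spent for two sigma bonds, so the step should be clearly downhill. The forecaster expected the thienyl group on C8 to stabilise the reactant dipole by conjugation, which should raise the barrier. Losing that conjugation at C8 and building a quaternary carbon at C6 should both temper the reaction energy. The forecaster judged the alkene to be unactivated and expected a barrier typical of such a partner with an aryl-conjugated nitrone.

How high is the barrier? Barriers are counted from the complex of the two partners; unless something else is named they are given in electronic energy, in the gas phase, at ωB97M-V/def2-TZVP//B3LYP-D3(BJ)/def2-SVP. For the bare electronic energy the calculation arrives at a barrier in electronic energy above the complex of the two partners at ωB97M-V/def2-TZVP//B3LYP-D3(BJ)/def2-SVP in the gas phase that comes to 26.9 kcal/mol. On the height of the climb, the blind forecast of 15.5 kcal/mol for the barrier in electronic energy above the complex of the two partners at ωB97M-V/def2-TZVP//B3LYP-D3(BJ)/def2-SVP in the gas phase came out 11.4 kcal/mol too low.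

Zero-point energy comes in next, with a barrier in electronic energy with zero-point energy above the complex of the two partners at ωB97M-V/def2-TZVP//B3LYP-D3(BJ)/def2-SVP in the gas phase that comes to 27.3 kcal/mol. The same saddle point presents a barrier in enthalpy above the complex of the two partners at ωB97M-V/def2-TZVP//B3LYP-D3(BJ)/def2-SVP in the gas phase that comes to 26.2 kcal/mol. Free energy is the next kind to place. Going from electronic energy to free energy (harmonic, 1 atm) at B3LYP-D3(BJ)/def2-SVP in the gas phase raises the barrier, counted from the complex of the two partners, by 2.7 kcal/mol. With the better basis the saddle point stands for a barrier in free energy (harmonic, 1 atm) above the complex of the two partners at ωB97M-V/def2-TZVP//B3LYP-D3(BJ)/def2-SVP in the gas phase that comes to 29.6 kcal/mol. The other standard state brings a barrier in free energy (harmonic, 1 M) above the complex of the two partners at ωB97M-V/def2-TZVP//B3LYP-D3(BJ)/def2-SVP in the gas phase that comes to 29.6 kcal/mol.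

The treatment of low modes after Grimme gives each vibration an entropy between that of a harmonic oscillator and that of a free rotor, closer to the rotor the softer the vibration, while zero-point energy and enthalpy stay harmonic. With this treatment the saddle point carries a barrier in free energy (low modes after Grimme, 1 atm) above the complex of the two partners at ωB97M-V/def2-TZVP//B3LYP-D3(BJ)/def2-SVP in the gas phase that comes to 28.8 kcal/mol. At the other standard state the figure is a barrier in free energy (low modes after Grimme, 1 M) above the complex of the two partners at ωB97M-V/def2-TZVP//B3LYP-D3(BJ)/def2-SVP in the gas phase that comes to 28.8 kcal/mol.

The step ends in a -9.8 kcal/mol reaction energy in electronic energy between the minima at the two ends of the path at B3LYP-D3(BJ)/def2-SVP in the gas phase. The same two minima show a -19.2 kcal/mol reaction energy in electronic energy between the minima at the two ends of the path at ωB97M-V/def2-TZVP//B3LYP-D3(BJ)/def2-SVP in the gas phase. The blind forecast of -24.0 kcal/mol for the reaction energy in electronic energy between the minima at the two ends of the path at ωB97M-V/def2-TZVP//B3LYP-D3(BJ)/def2-SVP in the gas phase came out 4.8 kcal/mol too low.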